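`C[C:8](=[O:3])[C:6](c1ccco1)=[C:5]=[O:10].[CH:7]#[CH:2]>>C[c:8]1[o:3][cH:7][cH:2][c:5](=[O:10])[c:6]1-c1ccco1`

`CCC[C:6](=[C:5]=[O:10])[C:8](C)=[O:3].[CH:7]#[CH:2]>>CCC[c:6]1[c:5](=[O:10])[cH:2][cH:7][o:3][c:8]1C`

The two reactions drawn here belong to one class: read from left to right, each is a [4+2] cycloaddition of an alpha-oxoketene with an alkyne to a 4H-pyran-4-one.

The one change between the two structures is the group on C6: the 2-furyl member carries a furan ring, bonded through the carbon next to the furan oxygen, and the propyl member carries a straight chain of three carbons. Everything else in the two drawings is the same. Each alpha-oxoketene holds an acetyl group, with a methyl on C8 and the carbonyl oxygen O3, and a ketene unit, in which C5 is double-bonded to C6 and to O10; the bond C8-C6 joins the two parts. The partner is ethyne, with carbons C7 and C2. In both reactions two bonds form, O3-C7 and C5-C2, and no bond of the drawing comes apart. O3-C8 drops to a single bond, C6-C5 drops to a single bond, C8-C6 rises to a double bond, and C7-C2 drops to a double bond. C6 takes no new partner, so the changed group sits on an atom outside the two new bonds, right next to C5, which takes one of them. Each product is a six-membered ring of O3, C7, C2, C5, C6 and C8, with a ketone at C5, a methyl on C8, and the 2-furyl or propyl group on C6.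

The zero of both barriers is the separated molecules; all barriers here are electronic energies in the gas phase; no lower barrier is named where the two lie within 1.0 kcal/mol; the energies at both levels rest on the geometries optimised at B3LYP-D3(BJ)/def2-SVP.

The 2-furyl member comes to a barrier of 24.8 kcal/mol at M06-2X/def2-TZVP, the propyl member to one of 26.2 kcal/mol, a gap of 1.4 kcal/mol with the 2-furyl member as the lower.

At ωB97M-V/def2-TZVP the calculation gives 23.3 kcal/mol for the 2-furyl member and 25.0 kcal/mol for the propyl member; the gap is 1.7 kcal/mol, and the lower barrier is the 2-furyl member's.

The change from M06-2X/def2-TZVP to ωB97M-V/def2-TZVP moves the 2-furyl member's barrier by -1.5 kcal/mol and the propyl member's by -1.2 kcal/mol; the gap between the two, counted as the propyl member's barrier less the 2-furyl member's, changes from +1.4 kcal/mol to +1.7 kcal/mol, by 0.3 kcal/mol.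

Taking the counted pairs of the class together, 335 pairs of 231 reactions, 0.9 kcal/mol is the median size of a barrier's move and 0.3 kcal/mol that of a gap's; eight of ten gaps move by 0.5 kcal/mol or less; where the gap is called at M06-2X/def2-TZVP, in 232 pairs, the order holds at ωB97M-V/def2-TZVP in 213, turns in none and is too close to call in 19; the count takes in this pair too.

With a further pair of the class in view, the gap at M06-2X/def2-TZVP carries over to ωB97M-V/def2-TZVP as it is, within 0.5 kcal/mol in eight cases of ten; the barriers themselves move at least twice as far: 0.9 kcal/mol in the median against 0.3 kcal/mol; the 0.5 kcal/mol comes from the spread of the gaps' moves and says nothing of the error of either level.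

With 0.3 kcal/mol, the move of this pair's gap lies within the allowance of 0.5 kcal/mol; and the order stands: the lower barrier is the 2-furyl member's at M06-2X/def2-TZVP and at ωB97M-V/def2-TZVP.

How often such an estimate holds was counted on some computed cases of the class; for further cases it may hold less often.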